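The groups on and next to the reacting atoms can be read off the reaction as drawn, `O=[C:8]=[CH2:2].CC(F)=[C:6]=[O:7]>>C/C(F)=[C:6]1/[CH2:2][C:8](=O)[O:7]1`. As drawn, from left to right, this step is a [2+2] cycloaddition of two ketenes to a 4-alkylidene beta-lactone (the diketene type). In `O=[C:8]=[CH2:2]` the reacting carbon C2 is a methylene end with two hydrogens, double-bonded to C8. C8 carries a second double bond, to an unlabelled oxygen, and bears no substituent. In `CC(F)=[C:6]=[O:7]` the reacting atoms are C6 and O7, joined by a double bond, and O7 is the terminal oxygen of this substituted ketene. C6 carries a second double bond, to a carbon that bears a methyl group and a fluorine atom. Neither of these two substituents sits on a reacting atom: each stands one atom away from C6. The parent ketene thus brings its C2-C8 double bond to the step, and the substituted ketene brings its C6-O7 double bond. Two bonds form between the molecules. C2-C6 is a new bond from the methylene end to the substituted ketene's carbon, and C8-O7 is a new bond from the carbonyl carbon of the parent ketene to the oxygen of its partner. C2-C8 drops to a single bond, and C6-O7 drops to a single bond. No bond breaks, and no hydrogen moves. New in `C/C(F)=[C:6]1/[CH2:2][C:8](=O)[O:7]1` is a four-membered ring of C2, C6, O7 and C8: C2 is now a ring methylene, C8 a ring carbonyl carbon, O7 a ring oxygen, and C6 a ring carbon bearing the exocyclic double bond.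
Gas phase, electronic energies, barriers from the separated molecules; the geometries come from B3LYP-D3(BJ)/def2-SVP. Between B3LYP-D3(BJ)/def2-SVP and B3LYP-D3(BJ)/def2-TZVP this step's barrier moves by +2.6 kcal/mol: from 7.2 kcal/mol to 9.8 kcal/mol. The class's own record, 266 steps computed alike: a median move of +2.5 kcal/mol, eight of ten from +1.2 kcal/mol to +3.4 kcal/mol: this step lies inside that span. For a next step of this class computed alike: add the class's median to the barrier at B3LYP-D3(BJ)/def2-SVP and allow for 1.3 kcal/mol: so near the sum came to the barrier at B3LYP-D3(BJ)/def2-TZVP in eight of ten or more of these steps. Held against this step: the sum, 9.7 kcal/mol, lies 0.1 kcal/mol from the barrier at B3LYP-D3(BJ)/def2-TZVP, 9.8 kcal/mol: inside the allowance.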